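`CCC[C:4]1=[C:1](C)[CH2:9][S:8](=O)(=O)[CH2:2]1`

A propyl chain stands on C4 and a methyl group on C1, the two carbon atoms of the double bond in the ring of the reactant: `CCC[C:4]1=[C:1](C)[CH2:9][S:8](=O)(=O)[CH2:2]1>>CCC[C:4]([C:1](C)=[CH2:9])=[CH2:2].O=[S:8]=O`. The step drawn here, read from left to right, is a cheletropic loss of sulfur dioxide from a 3-sulfolene to a diene.

The ring of the reactant has five members, which run C4, C1, C9, S8, C2 and back to C4. S8 is the sulfur atom of a sulfonyl group: it bears two doubly bonded oxygen atoms and has a ring carbon on each side, C9 and C2. Both of these ring carbons are methylene groups with two hydrogens each. Each stands between sulfur and one end of the ring double bond, C9 joined to C1 and C2 joined to C4. C1 and C4 carry no hydrogen; each has two ring neighbours and one substituent. The two halves of the ring differ as drawn: the methylene C9 adjoins the carbon with the methyl group, and the methylene C2 adjoins the carbon with the propyl chain. C9-S8 and C2-S8 are therefore two distinct bonds, and both of them break in this step. One molecule goes in and two come out. No new bond joins atoms that were apart in the reactant: the four carbons C9, C1, C4 and C2 stay linked in the same sequence, and only the orders of the bonds between them change. C9-C1 rises to a double bond, C4-C2 rises to a double bond, and C1-C4 drops to a single bond. What is new is an open chain, the diene `[CH2:9]=[C:1](C)[C:4](=[CH2:2])CCC`, in which C9 and C2 are terminal methylene groups, C1 bears the methyl group and C4 bears the propyl chain. S8 departs with its two oxygen atoms and has no carbon neighbour left in `O=S=O`.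

Both barriers count from the reactant at its lowest located minimum, at B3LYP-D3(BJ)/def2-SVP, with geometries and harmonic frequencies of that level, as an ideal gas at 298.15 K and 1 atm; in this class one molecule passes through the saddle point. A Gibbs free energy of activation adds to the electronic barrier the changes in zero-point energy, thermal enthalpy and, times minus the temperature, entropy. In electronic energy 22.1 kcal/mol, in free energy 18.2 kcal/mol: this reaction's correction comes to -3.9 kcal/mol. The entropy term alone comes to -2.1 kcal/mol: a single molecule keeps its translation and nearly all its rotation on the way to the saddle point. In the 488 reactions counted for this class the median correction is -2.6 kcal/mol, four in five from -3.3 kcal/mol to -1.8 kcal/mol; here it lies under that range. A margin of 0.8 kcal/mol around the electronic barrier less 2.6 kcal/mol took in at least four in five of these reactions: keep it for a further reaction. For this reaction the median correction gives 19.5 kcal/mol, the computed barrier 18.2 kcal/mol: a gap of 1.3 kcal/mol, outside the margin. On the same geometries the more reliable ωB97M-V/def2-TZVP gives this step an electronic barrier of 35.5 kcal/mol.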